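Start with what sits on the reacting carbons. The diene `Br[C:9]([CH:2]=[CH2:4])=[CH2:3]` carries a bromine on C9, one of its two inner carbons; the other inner carbon, C2, bears only hydrogen, and both ends, C3 and C4, are plain methylene groups. The partner `O=C1C=CC(=O)[CH:7]=[C:5]1Cl` is a six-membered ring with two carbonyl groups and two ring double bonds. One of those double bonds has hydrogens only. The other, C5-C7, has a chlorine on C5 and a hydrogen on C7, and each of these two carbons is bonded directly to a carbonyl carbon. It is this chlorinated double bond that reacts.

The product `O=C1C=CC(=O)[C@H:7]2[CH2:3][C:9](Br)=[CH:2][CH2:4][C@@:5]12Cl` tells which bonds are made. C4-C5 forms and C3-C7 forms, so the methylene end next to C2 goes to the chlorine-bearing carbon, and the methylene end next to the brominated C9 goes to C7. C4-C2 drops to a single bond, C9-C3 drops to a single bond, C5-C7 drops to a single bond, and C2-C9 rises to a double bond. The bromine therefore ends on a double bond of the new ring, and the chlorine on a carbon shared by both rings. At the saddle point the reacting atoms form a ring of six atoms, and the approach is exo.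

The saddle point and the minima on both sides were optimised at B3LYP-D3(BJ)/def2-SVP; every other level named below is a single point on those structures. How high is the climb to this saddle point, and how much energy comes back when both bonds are made? And how does the answer depend on which level is asked?

One convention comes before any value: energies are given in electronic energy at B3LYP-D3(BJ)/def2-SVP in the gas phase, unless something else is named, and a barrier is counted from the separated molecules. For the geometry's own level the calculation finds a barrier of 10.8 kcal/mol in electronic energy above the separated molecules at B3LYP-D3(BJ)/def2-SVP in the gas phase. The product side comes with a reaction energy of -45.3 kcal/mol in electronic energy between the separate, relaxed molecules of the two sides at B3LYP-D3(BJ)/def2-SVP in the gas phase.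

Keep the name of the functional and exchange the basis set. That yields a barrier of 10.5 kcal/mol in electronic energy above the separated molecules at B3LYP-D3(BJ)/6-31G(d)//B3LYP-D3(BJ)/def2-SVP in the gas phase, along with a reaction energy of -44.2 kcal/mol in electronic energy between the separate, relaxed molecules of the two sides at B3LYP-D3(BJ)/6-31G(d)//B3LYP-D3(BJ)/def2-SVP in the gas phase. As for the difference, set against B3LYP-D3(BJ)/def2-SVP, B3LYP-D3(BJ)/6-31G(d)//B3LYP-D3(BJ)/def2-SVP moves the barrier, counted from the separated molecules, by 0.3 kcal/mol, which counts as about the same, both in electronic energy in the gas phase.

Next keep the basis set and exchange the other part of the name. The result is a barrier of 8.8 kcal/mol in electronic energy above the separated molecules at PBE0-D3(BJ)/def2-SVP//B3LYP-D3(BJ)/def2-SVP in the gas phase. Beside it stands a reaction energy of -55.3 kcal/mol in electronic energy between the separate, relaxed molecules of the two sides at PBE0-D3(BJ)/def2-SVP//B3LYP-D3(BJ)/def2-SVP in the gas phase. Set against B3LYP-D3(BJ)/def2-SVP, PBE0-D3(BJ)/def2-SVP//B3LYP-D3(BJ)/def2-SVP lowers the barrier, counted from the separated molecules, by 2.0 kcal/mol, both in electronic energy in the gas phase.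

The remaining level differs in both parts of its name. Here the computed values are a barrier of 17.5 kcal/mol in electronic energy above the separated molecules at ωB97M-V/def2-TZVP//B3LYP-D3(BJ)/def2-SVP in the gas phase and a reaction energy of -46.4 kcal/mol in electronic energy between the separate, relaxed molecules of the two sides at ωB97M-V/def2-TZVP//B3LYP-D3(BJ)/def2-SVP in the gas phase. Set against B3LYP-D3(BJ)/def2-SVP, ωB97M-V/def2-TZVP//B3LYP-D3(BJ)/def2-SVP raises the barrier, counted from the separated molecules, by 6.7 kcal/mol, both in electronic energy in the gas phase.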